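Two starting molecules, `Cl/[CH:1]=[CH:7]/[CH:5]=[CH2:4]` and `N#C[C:6](C#N)=[CH2:3]`, and two ways to join them. The diene carries a chlorine on its end carbon C1 and finishes in a plain methylene at C4, with C7 and C5 between them. The alkene has two cyano groups on C6 and a methylene at C3. Two bonds form on either path, each running from one end of the diene to one end of the alkene, and the ring that closes has six members. What differs is the pairing. That pairing is what a synthetic chemist cares about: the chlorine ends up in a different place relative to the cyano groups.

On the meta path, drawn as `Cl/[CH:1]=[CH:7]/[CH:5]=[CH2:4].N#C[C:6](C#N)=[CH2:3]>>N#C[C:6]1(C#N)[CH2:4][CH:5]=[CH:7][C@@H:1](Cl)[CH2:3]1`, C4-C6 forms and C1-C3 forms. The product, `N#C[C:6]1(C#N)[CH2:4][CH:5]=[CH:7][C@@H:1](Cl)[CH2:3]1`, has the methylene C3 bonded to both the chlorine carbon and the dicyano carbon. The ortho path, drawn as `Cl/[CH:1]=[CH:7]/[CH:5]=[CH2:4].N#C[C:6](C#N)=[CH2:3]>>N#C[C:6]1(C#N)[C@@H:1](Cl)[CH:7]=[CH:5][CH2:4][CH2:3]1`, swaps the partners: C4-C3 forms and C1-C6 forms. Its product, `N#C[C:6]1(C#N)[CH2:3][CH2:4][CH:5]=[CH:7][C@@H:1]1Cl`, has the chlorine carbon bonded straight to the dicyano carbon. On either path C5-C7 rises to a double bond, while C4-C5 and C7-C1 drop to single bonds, and the old alkene bond C3-C6 drops to a single bond as well.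

That leaves three things to settle for the two isomers. How far has each new bond come at each transition state? How high is each barrier from the shared start? And what tells the two transition states apart?

By bond order is meant the Wiberg bond order in the IAO basis, by charge the IAO charge, at B3LYP-D3(BJ)/def2-SVP. Take the meta path, where the reacting atoms form a ring of six atoms at the transition state. Which of its two new bonds has come further? C1-C3 has made 48% of its change in bond order at the meta transition state, and C4-C6 has made 23% of its change in bond order. Of the pair, C1-C3 is further along than C4-C6 at the meta transition state. The ortho path has a ring of six reacting atoms at its transition state too. The same question applies to its new bonds. C4-C3 has made 48% of its change in bond order at the ortho transition state, and C1-C6 has made 15% of its change in bond order. Here, C4-C3 is further along than C1-C6 at the ortho transition state. How close do the two transition states stand to the starting molecules? The transition state is early in both paths.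

Now for the heights. Energies are given in electronic energy at ωB97M-V/def2-TZVP//B3LYP-D3(BJ)/def2-SVP in the gas phase and a barrier is counted from the separated molecules, unless something else is named. With the same pair of molecules under both paths, going from the meta path to the ortho path lowers the barrier in electronic energy above the separated molecules at ωB97M-V/def2-TZVP//B3LYP-D3(BJ)/def2-SVP in the gas phase by 2.2 kcal/mol, from 15.7 kcal/mol to 13.5 kcal/mol. On that gap, the ortho path is favoured over the meta path, of the paths computed.

What tells the two transition states apart? Start with the methylene end of the diene: the charge on C4 at the meta transition state, -0.22 e, is more positive than that at the ortho transition state, -0.25 e. At the chlorine end of the diene, the charge on C1 at the meta transition state, -0.11 e, and that at the ortho transition state, -0.11 e, are about the same. The alkene carbons on the meta path show C3 with a charge of -0.22 e at the meta transition state beside C6 with a charge of -0.10 e. Those on the ortho path show C3 with a charge of -0.21 e at the ortho transition state beside C6 with a charge of -0.12 e.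

For anyone planning around the products, the ring-forming energies come next: the reaction energy in electronic energy between the separate, relaxed molecules of the two sides at ωB97M-V/def2-TZVP//B3LYP-D3(BJ)/def2-SVP in the gas phase on the ortho path, -44.6 kcal/mol, is higher than that on the meta path, -46.4 kcal/mol. Last comes a second pair of barriers for the same two paths: the barrier in electronic energy above the separated molecules at B3LYP-D3(BJ)/def2-SVP in the gas phase on the ortho path, 5.8 kcal/mol, is lower than that on the meta path, 9.2 kcal/mol.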